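`CO[C:6]([O:2][CH2:8][C:3](CC(C)C)=[CH2:9])=[CH2:4]`

Both molecules share one reacting frame. C4 is a methylene end double-bonded to C6, and C6 bears a methoxy group and O2. O2 is joined to C8, C8 to C3, and C3 is double-bonded to the methylene end C9. The isobutyl member is `[CH2:9]=[C:3]([CH2:8][O:2][C:6](=[CH2:4])OC)CC(C)C` and the dimethylcarbamoyl member is `[CH2:4]=[C:6](OC)[O:2][CH2:8][C:3](=[CH2:9])C(=O)N(C)C`. The group that varies sits on C3. That atom lies in the ring of six atoms at the boat transition state, directly next to C8 and C9. C4-C9 forms and O2-C8 breaks. C3 itself makes and breaks no bond: it is double-bonded to C9 in the reactant and to C8 in the product.

What should this one change do? The forecaster reasoned that the dimethylcarbamoyl group would withdraw electrons from the double bond at C9. It reasoned that C4 should reach C9 as a nucleophile and that the amide carbonyl should accept the developing density. The forecaster judged that the isobutyl group would do nothing to help that approach. The forecaster expected the dimethylcarbamoyl member to have the lower barrier, and it guessed how wide the gap would be.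

Unless something else is named, an energy here is an electronic energy at ωB97M-V/def2-TZVP on geometries from B3LYP-D3(BJ)/def2-SVP in the gas phase, and a barrier is counted from the reactant at its lowest located minimum. The blind forecast that the dimethylcarbamoyl member would have the lower barrier holds: the barrier in electronic energy above the reactant at its lowest located minimum at ωB97M-V/def2-TZVP//B3LYP-D3(BJ)/def2-SVP in the gas phase for the isobutyl member, 29.3 kcal/mol, is higher than that for the dimethylcarbamoyl member, 24.3 kcal/mol. On the size of the gap, the blind forecast of 2.5 kcal/mol for the gap by which the dimethylcarbamoyl member would lie below the other, both barriers taken in electronic energy above the reactant at its lowest located minimum at ωB97M-V/def2-TZVP//B3LYP-D3(BJ)/def2-SVP in the gas phase, came out 2.5 kcal/mol too small. From one member to the other, the barrier in electronic energy above the reactant at its lowest located minimum at ωB97M-V/def2-TZVP//B3LYP-D3(BJ)/def2-SVP in the gas phase of the isobutyl member lies 5.0 kcal/mol above that of the dimethylcarbamoyl member. A second pair of barriers stands beside these: the barrier in electronic energy above the reactant at its lowest located minimum at B3LYP-D3(BJ)/def2-SVP in the gas phase for the dimethylcarbamoyl member, 18.5 kcal/mol, is lower than that for the isobutyl member, 24.1 kcal/mol.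

How far has each bond come at the transition state? By bond order is meant the Wiberg bond order in the IAO basis, by charge the IAO charge, at B3LYP-D3(BJ)/def2-SVP. The new bond ends at C9, next to the varied group. For this bond, C4-C9 at the transition state of the dimethylcarbamoyl member, 2.25 Å, is shorter than that bond at the transition state of the isobutyl member, 2.57 Å. The bond that breaks ends at C8, on the other side of C3. Here, O2-C8 at the transition state of the dimethylcarbamoyl member, 1.69 Å, is shorter than that bond at the transition state of the isobutyl member, 1.88 Å.

How evenly do the two bonds change? O2-C8 is further along than C4-C9 at the transition state of the isobutyl member, while at the transition state of the dimethylcarbamoyl member, C4-C9 and O2-C8 are about equally far along. The transition state is early in both members.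

What charge sits on the reacting atoms? On the oxygen end of the breaking bond, the charge on O2 at the transition state of the dimethylcarbamoyl member, -0.40 e, is more positive than that at the transition state of the isobutyl member, -0.44 e. On its carbon end, the charge on C8 at the transition state of the dimethylcarbamoyl member, -0.07 e, is more positive than that at the transition state of the isobutyl member, -0.11 e. At the two ends of the new bond, the two members are about the same in the charge on C4 and the charge on C9, all at the transition state.

Where does the step end? In each product, O2 is the carbonyl oxygen on C6, C4-C6 has become a single bond, and C3 is double-bonded to C8. The reaction energy in electronic energy between the separate, relaxed molecules of the two sides at ωB97M-V/def2-TZVP//B3LYP-D3(BJ)/def2-SVP in the gas phase for the isobutyl member, -36.5 kcal/mol, is higher than that for the dimethylcarbamoyl member, -39.1 kcal/mol.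

Does the barrier go along with the O2-C8 distance at the transition state?

In this pair the lower barrier in electronic energy above the reactant at its lowest located minimum at ωB97M-V/def2-TZVP//B3LYP-D3(BJ)/def2-SVP in the gas phase goes with the shorter O2-C8 distance at the transition state.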